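How far along its path does the saddle point of the step `COC[C@@:7]1(F)[CH:6]=[CH:9][C:5]1=O>>COC/[C:7](F)=[CH:6]\[CH:9]=[C:5]=O` lie, how does that go with the reaction energy inside its class and from class to class, and does this step go with its class?

C5-C7 has to break, and it is the one bond that breaks; the drawn structures show no new bond between atoms that were apart. C5-C9 rises to a double bond, C6-C7 rises to a double bond, and C9-C6 drops to a single bond. As drawn, from left to right, this step is an electrocyclic ring opening of a cyclobutenone to a vinylketene.

The reactant, `COC[C@@:7]1(F)[CH:6]=[CH:9][C:5]1=O`, holds a four-membered ring of C5, C7, C6 and C9. C5 is the carbonyl carbon of that ring, bonded to C7 on one side and to C9 on the other. C6 and C9 are the two alkene carbons of the ring, and they carry one hydrogen each and no other group. C7 is the saturated ring carbon and a stereocentre as drawn. It bears a fluorine atom and a methoxymethyl group, and its two remaining bonds run to C5 and C6. Both substituents of the molecule therefore sit on one carbon, C7, at one end of the breaking bond C5-C7, and the carbonyl oxygen sits on C5, at the other end.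

The product, `COC/[C:7](F)=[CH:6]\[CH:9]=[C:5]=O`, is an open chain and an isomer of the reactant: nothing enters and nothing leaves. The chain runs from C7 through C6 and C9 to C5 and on to the oxygen, and C5 is the central carbon of the ketene unit, doubly bonded to C9 and to that oxygen. C7 keeps the fluorine atom and the methoxymethyl group, and it is now an alkene carbon and no stereocentre. The double bond C6-C7 is drawn with a defined geometry: the methoxymethyl group and C9 stand on the same side of it, and the fluorine atom and the hydrogen of C6 on the other. Counted along the four ring atoms, the reactant has its carbon-carbon double bond in the middle, at C9-C6, and the product has its double bonds at both ends, at C6-C7 and C5-C9.

How far a bond has come means the share that it has made of its change in Wiberg bond order between the path's two ends; energies are electronic, at B3LYP-D3(BJ)/def2-SVP, in the gas phase, counted from the minimum at the reactant end of the path. The barrier comes to 22.8 kcal/mol, the reaction energy to -8.5 kcal/mol. The saddle point has C5-C7 at 2.10 Å (bond order 0.38). The 632 steps of its class, computed alike, have a median of 59% for how far the breaking bond has come at the saddle point, and eight of ten lie between 56% and 63%; here it is 60%: this step lies inside that span. These steps split at their median reaction energy, -1.5 kcal/mol: the half with the lower reaction energies has its saddle points at a median of 58%, the other half at 60%: in this class the bonds have come less far at the saddle points of the steps with the lower reaction energies; this step is of the half with the lower reaction energies. Beside two other classes computed alike, from the most downhill on, each with its median reaction energy and the median of how far the bonds have come at its saddle points: 166 steps of the kind an intramolecular Diels-Alder reaction: -36.3 kcal/mol, 35%; 66 steps of the kind a transfer of two hydrogens from formic acid to a carbonyl group, drawn as one step: -17.7 kcal/mol, 42%; this step's own class, 632 steps: -1.5 kcal/mol, 59%. Within 4 points of the median of this step's class: there lie eight of ten or more of its steps, and so much a next step of the class has to allow for; less far the lower that next step's reaction energy.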